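The forecaster's first thought went to the two molecules as drawn and to the ring that they should close. The drawn reaction is `CC(C)[N:2]=[N+:6]=[N-:5].C[C:8](C)=[CH:3]OC(F)(F)F>>CC(C)[N:2]1[N:6]=[N:5][C:8](C)(C)[C@@H:3]1OC(F)(F)F`. As drawn, from left to right, this step is a 1,3-dipolar cycloaddition of an azide to an alkene. Partner A is `CC(C)[N:2]=[N+:6]=[N-:5]`, which bears N2, N5 and N6, and partner B is `C[C:8](C)=[CH:3]OC(F)(F)F`, which bears C3 and C8.

In the azide, N2 carries the isopropyl group, N6 stands in the middle with the formal positive charge, and N5 is the terminal nitrogen with the formal negative charge. In the alkene, C3 and C8 are joined by the double bond. C3 carries one hydrogen and an oxygen that bears the trifluoromethyl group, and C8 carries two methyl groups. N2-C3 forms and N5-C8 forms, so the two ends of the nitrogen chain become tied to the two ends of the double bond. C3-C8 drops to a single bond, and N2-N6 drops to a single bond. In the product, N2, N6, N5, C8 and C3 make up a five-membered ring.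

The forecaster reasoned that the alkene should donate into the azide. The forecaster thought that the oxygen on C3 should push density onto C8. It inferred that C8 should be the nucleophilic carbon and that N5 should be the electrophilic end of the azide. The forecaster concluded that N5-C8 should be the shorter of the two forming bonds at the transition state. It reasoned that the trifluoromethyl group should make the oxygen a weaker donor and should keep the two lengths closer. The two methyl groups on C8 should also push that contact outward somewhat. The forecaster still expected a clear difference between the two lengths.

The forecaster then turned to the height of the step. It reasoned that the weakened donor should reduce the benefit of the high-lying orbital of the alkene. The methyl groups on C8 should add a further cost to the barrier. The forecaster pictured the new bonds as still long and the azide as only partly bent. It concluded that the transition state should sit roughly midway along the path, and it called this position central.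

The calculation takes up these questions at its saddle point. That structure has a single imaginary frequency of 420i cm-1, and the path runs in one stage.

Two distances describe the contact between the partners. On the side of the isopropyl group, the finished ring has N2-C3 at 1.42 Å at the product end of the path, and the saddle point has N2-C3 at 2.15 Å at the transition state. The forecast of 2.30 Å for N2-C3 came out 0.15 Å too long, which counts as a hit. On the side of the two methyl groups, the finished ring has N5-C8 at 1.49 Å at the product end of the path, and the saddle point has N5-C8 at 2.12 Å at the transition state. For this second contact, the forecast of 2.15 Å for N5-C8 came out 0.03 Å too long, which counts as a hit.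

How far have the bonds come at the saddle point? By bond order is meant the Wiberg bond order in the IAO basis, by charge the IAO charge, at B3LYP-D3(BJ)/def2-SVP. The computed structure has a bond order of 0.32 for N2-C3 at the transition state and a bond order of 0.36 for N5-C8. The bonds inside the partners are the next question. Here the same structure has a bond order of 1.43 for N2-N6, a bond order of 1.46 for C3-C8 and a bond order of 2.06 for N6-N5. N2-C3 has covered 31% of the way to its product bond order, and N5-C8 has covered 37% of the way to its product bond order. What does the imaginary mode do with the two contacts? Of the stretching of the two forming bonds in the imaginary mode, N2-C3 makes up 39%, and of the stretching of the two forming bonds in the imaginary mode, N5-C8 makes up 61%. The two forming bonds have made 34% of their change in bond order on average at the transition state, and the structure has a synchronicity of 0.91 at the transition state. The blind forecast that the transition state would be central does not hold: this is an early transition state.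

The frontier orbitals of the separate partners come next. The calculation places the HOMO of partner A at -6.9 eV at B3LYP-D3(BJ)/def2-SVP and the LUMO of partner A at -0.7 eV at B3LYP-D3(BJ)/def2-SVP. Beside them stand the HOMO of partner B at -6.8 eV at B3LYP-D3(BJ)/def2-SVP and the LUMO of partner B at 0.2 eV at B3LYP-D3(BJ)/def2-SVP. The gap from the HOMO of partner B to the LUMO of partner A at B3LYP-D3(BJ)/def2-SVP, 6.1 eV, is smaller than the gap from the HOMO of partner A to the LUMO of partner B at B3LYP-D3(BJ)/def2-SVP, 7.1 eV. At the saddle point, partner A has taken up 0.05 e of charge at the transition state, and partner B has given up 0.05 e of charge at the transition state.

The energies of the step remain. Unless the sentence names something else, read every energy as free energy (low modes after Grimme, 1 atm) at ωB97M-V/def2-TZVP on geometries from B3LYP-D3(BJ)/def2-SVP in the gas phase and every barrier as measured from the complex of the two partners. From one end of the path to the other, the computed step has a reaction energy that comes to -25.2 kcal/mol in free energy (low modes after Grimme, 1 atm) between the minima at the two ends of the path at ωB97M-V/def2-TZVP//B3LYP-D3(BJ)/def2-SVP in the gas phase. The height of the step is the last question. One set of structures, the saddle point and the minima on both sides as optimised at B3LYP-D3(BJ)/def2-SVP, gives a barrier in free energy (low modes after Grimme, 1 atm) above the complex of the two partners in the gas phase of 24.1 kcal/mol at B3LYP-D3(BJ)/def2-SVP, 26.0 kcal/mol at B3LYP/6-31G(d), 23.5 kcal/mol at PBE0-D3(BJ)/def2-SVP, 27.4 kcal/mol at ωB97X-D/def2-SVP and 28.4 kcal/mol at ωB97M-V/def2-TZVP. The blind forecast of 26.0 kcal/mol for the barrier in free energy (low modes after Grimme, 1 atm) above the complex of the two partners at ωB97M-V/def2-TZVP//B3LYP-D3(BJ)/def2-SVP in the gas phase came out 2.4 kcal/mol too low.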